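`CO/[C:2](N)=[C:6](\[NH2:1])[CH:8](C)C`

Start at the two carbons of the double bond: C2 carries a methoxy group and an amino group, while C6 carries a second amino group, with N1 as its nitrogen, and an isopropyl group, attached through its branching carbon C8. The reaction as drawn is `CO/[C:2](N)=[C:6](\[NH2:1])[CH:8](C)C>>CO[C:2](N)([C-:6]=[NH2+:1])[CH:8](C)C`. The class of this step gathers steps that start from one molecule, drawn from a public data set and recomputed at one level, in each of which, as here, a carbon-carbon bond forms, a carbon-carbon bond breaks, a carbon-nitrogen single bond becomes a double bond and a carbon-carbon double bond becomes a single bond. Of a structure only the changing bonds, and which of them have an atom in common, decide on membership; 10 non-hydrogen atoms is the largest member's size.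

The starting molecule is neutral and open-chain, built round that one carbon-carbon double bond, with three of its four substituents attached through oxygen or nitrogen. C8 bears one hydrogen and two methyl groups, and the whole isopropyl group changes carbons in this step, from C6 to its neighbour C2. The C8-C6 bond breaks and the C8-C2 bond forms. The C6-C2 bond drops to a single bond, and the C6-N1 bond rises to a double bond. At the saddle point C2, C6 and C8 form a three-membered ring, with N1 outside it. What is new in the product is a saturated C2 with four different groups on it: methoxy, amino, isopropyl and the C6 unit. C6 now has two neighbours, C2 and N1, and bears a formal negative charge, and N1, with its two hydrogens, bears a formal positive charge.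

Measured from the minimum at the reactant end of the path, the two barriers share one level, B3LYP-D3(BJ)/def2-SVP, which also gave geometries and harmonic frequencies; the gas counts as ideal, 1 atm, 298.15 K; in this class one molecule passes through the saddle point. Three terms lead from the electronic barrier to the free energy of activation: zero-point energy, thermal enthalpy, and minus the temperature times the entropy, each as a change. For this step the calculation gives 64.7 kcal/mol in electronic energy and 63.8 kcal/mol in free energy: its correction is -0.9 kcal/mol. The class is counted over 110 steps: their median correction is -1.6 kcal/mol, and four in five of them fall between -2.5 kcal/mol and -0.8 kcal/mol; the step told here lies inside that range. A margin of 0.9 kcal/mol around the electronic barrier less 1.6 kcal/mol took in at least four in five of these steps: keep it for a further step. Here: 64.7 kcal/mol less 1.6 kcal/mol leaves 63.1 kcal/mol, against 63.8 kcal/mol computed: 0.7 kcal/mol apart, inside the margin.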